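At the reactant end of the path stand two molecules, `CC(C)(C)OC(=O)[CH:3]=[N+:2]=[N-:5]` and `N#C[C:6]#[C:8]C#N`. The molecule on the left is a diazo compound. Its reacting part is a chain of three atoms, C3, N2 and N5: C3 carries one hydrogen and a tert-butyl ester group, N2 bears a formal positive charge, and the terminal N5 bears a formal negative charge. As drawn, C3-N2 and N2-N5 are both double bonds. The molecule on the right is an alkyne whose triple bond, C6-C8, carries one cyano group on each carbon. As drawn, from left to right, this step is a 1,3-dipolar cycloaddition of a diazo compound to an alkyne. With the atoms labelled, the change is written `CC(C)(C)OC(=O)[CH:3]=[N+:2]=[N-:5].N#C[C:6]#[C:8]C#N>>CC(C)(C)OC(=O)[C@H:3]1[N:2]=[N:5][C:8](C#N)=[C:6]1C#N`.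

Two bonds form. C3-C6 joins the carbon end of the diazo chain to one alkyne carbon, and N5-C8 joins the terminal nitrogen to the other alkyne carbon. The atoms C3, N2, N5, C8 and C6 thereby close a ring of five atoms, drawn as `CC(C)(C)OC(=O)[C@H:3]1[N:2]=[N:5][C:8](C#N)=[C:6]1C#N`, and the formal charges are gone. C3-N2 drops to a single bond. C6-C8 is a triple bond on the left of the arrow and a double bond in the ring, with a cyano group still on each of its carbons. N2-N5 is drawn as a double bond on both sides of the arrow. C3 ends up with four different neighbours: the hydrogen, the ester carbon, N2 and C6.

Where on the path does the transition state lie, and how high is it? Do the two new bonds change together, or one after the other? The level is B3LYP-D3(BJ)/def2-SVP in the gas phase and the energies are given in electronic energy, unless something else is named; a barrier is counted from the complex of the two partners. Bond orders are Wiberg bond orders in the IAO basis and charges are IAO charges.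

The atoms to look at are the two pairs that the new bonds join, C3 with C6 and N5 with C8. At 2% of the stretch of the path in which the bonds change the electronic energy at B3LYP-D3(BJ)/def2-SVP in the gas phase is 7.8 kcal/mol above the complex of the two partners, with C3-C6 at 2.65 Å (bond order 0.07), N5-C8 at 2.70 Å (0.05). The same two pairs come up next at the saddle point of the path. At 38% of that stretch the energy is 15.6 kcal/mol, with C3-C6 at 2.15 Å (bond order 0.34), N5-C8 at 2.34 Å (0.24). At 38% of that stretch the path is not yet at its end: the energy there lies 49.9 kcal/mol above the minimum at the product end of the path. The step as a whole has a reaction energy in electronic energy between the minima at the two ends of the path at B3LYP-D3(BJ)/def2-SVP in the gas phase that comes to -34.3 kcal/mol.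

Where does the transition state lie, and how high is it? The transition state comes at 38% of the stretch of the path in which the bonds change, and judged by how far the bond changes have come, the transition state is early. For this transition state the calculation finds a barrier in electronic energy above the complex of the two partners at B3LYP-D3(BJ)/def2-SVP in the gas phase that comes to 15.6 kcal/mol. Beside it stands a barrier in electronic energy above the complex of the two partners at ωB97M-V/def2-TZVP//B3LYP-D3(BJ)/def2-SVP in the gas phase that comes to 16.6 kcal/mol.

Do the two new bonds change together, or one after the other? The path has a single stage. Along the path C3-C6 changes before N5-C8. C3-C6 is half changed at 47% of the stretch of the path in which the bonds change, and N5-C8 is half changed at 63% of that stretch. B3LYP-D3(BJ)/def2-SVP puts this step's reaction energy too high: on the same geometries ωB97M-V/def2-TZVP gives -42.4 kcal/mol.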